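`CCC[C:6]1=[C:1](Cl)[C@@H:9]2CC[C@H:8]1[C:4]2=[O:7]`

Notes to self, reading the reactant as drawn. The carbonyl carbon C4, double-bonded to O7, is a one-carbon bridge joining C8 and C9. C9 is bonded to C1, which carries the chlorine. C8 is bonded to C6, which carries the propyl chain. C1 and C6 share the ring double bond, and two methylene groups link C8 and C9 on the other side.

The step as drawn: `CCC[C:6]1=[C:1](Cl)[C@@H:9]2CC[C@H:8]1[C:4]2=[O:7]>>CCC[C:6]1=[CH:8]CC[CH:9]=[C:1]1Cl.[C-:4]#[O+:7]`.

As drawn, from left to right, this step is a cheletropic loss of carbon monoxide from a cyclic ketone to a diene.

Reading across both sides: C8-C4 and C9-C4 break, and C4-O7 rises to a triple bond. C9-C1 and C6-C8 each rise to a double bond, and C1-C6 drops to a single bond. The organic product keeps a six-membered ring, with the chlorine and the propyl chain on neighbouring carbons.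

From the structures alone, the two bonds to C4 would be expected to stretch in concert. The forecaster reasoned that the developing orbitals at C8 and C9 should overlap with the pi bond. It expected this symmetric passage to cost clearly less than a stepwise homolysis. The forecaster thought that opening the bicyclic skeleton would release energy. It expected the stable diene and the strongly bound carbon monoxide to make the step exothermic on the electronic surface. It also expected the loss of two carbon-carbon bonds to limit that gain.

Now the height of the climb. Throughout these notes, energies are given in electronic energy at ωB97M-V/def2-TZVP//B3LYP-D3(BJ)/def2-SVP in the gas phase, unless something else is named, and a barrier is counted from the reactant at its lowest located minimum. The calculation finds a barrier in electronic energy above the reactant at its lowest located minimum at ωB97M-V/def2-TZVP//B3LYP-D3(BJ)/def2-SVP in the gas phase that comes to 39.1 kcal/mol.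

On that height, the blind forecast of 36.0 kcal/mol for the barrier in electronic energy above the reactant at its lowest located minimum at ωB97M-V/def2-TZVP//B3LYP-D3(BJ)/def2-SVP in the gas phase came out 3.1 kcal/mol too low.

That is the bare electronic number, and the same saddle point can be quoted in other kinds of energy. Zero-point energy comes next, with a barrier in electronic energy with zero-point energy above the reactant at its lowest located minimum at ωB97M-V/def2-TZVP//B3LYP-D3(BJ)/def2-SVP in the gas phase that comes to 36.6 kcal/mol. Enthalpy brings a barrier in enthalpy above the reactant at its lowest located minimum at ωB97M-V/def2-TZVP//B3LYP-D3(BJ)/def2-SVP in the gas phase that comes to 37.0 kcal/mol.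

The free energy of activation is the gap in free energy between the saddle point and the reactant, the quantity that a rate constant depends on.

The harmonic treatment gives a barrier in free energy (harmonic, 1 atm) above the reactant at its lowest located minimum at ωB97M-V/def2-TZVP//B3LYP-D3(BJ)/def2-SVP in the gas phase that comes to 36.0 kcal/mol. Treating the low modes after Grimme gives a barrier in free energy (low modes after Grimme, 1 atm) above the reactant at its lowest located minimum at ωB97M-V/def2-TZVP//B3LYP-D3(BJ)/def2-SVP in the gas phase that comes to 36.1 kcal/mol. For the other standard state, the harmonic treatment has a barrier in free energy (harmonic, 1 M) above the reactant at its lowest located minimum at ωB97M-V/def2-TZVP//B3LYP-D3(BJ)/def2-SVP in the gas phase that comes to 36.0 kcal/mol. The low-mode treatment there has a barrier in free energy (low modes after Grimme, 1 M) above the reactant at its lowest located minimum at ωB97M-V/def2-TZVP//B3LYP-D3(BJ)/def2-SVP in the gas phase that comes to 36.1 kcal/mol.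

Last question: where does the step lead? The path has a 7.7 kcal/mol reaction energy in electronic energy between the minima at the two ends of the path at B3LYP-D3(BJ)/def2-SVP in the gas phase. The same path shows a 6.3 kcal/mol reaction energy in electronic energy between the minima at the two ends of the path at ωB97M-V/def2-TZVP//B3LYP-D3(BJ)/def2-SVP in the gas phase. The separated products show a 9.0 kcal/mol reaction energy in electronic energy between the separate, relaxed molecules of the two sides at ωB97M-V/def2-TZVP//B3LYP-D3(BJ)/def2-SVP in the gas phase.

The blind forecast of -17.0 kcal/mol for the reaction energy in electronic energy between the separate, relaxed molecules of the two sides at ωB97M-V/def2-TZVP//B3LYP-D3(BJ)/def2-SVP in the gas phase came out 26.0 kcal/mol too low.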